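`C=C/[CH:3]=[N+:7](\C)[CH2-:9].CC[C:4]#[CH:6]`

Look first at the two molecules on the left of the arrow, before you think about any energy. One partner is the same in all four cases: `C=C/C=[N+](/[CH2-])C`, or with its labels, `C=C/[CH:3]=[N+:7](\C)[CH2-:9]`. Its middle atom is N7, which carries a methyl group and a formal positive charge. On one side of N7 stands C3, drawn with a double bond to nitrogen and bearing a vinyl group. On the other side stands C9, a bare methylene end with a formal negative charge.

The other partner is a terminal alkyne. Its bare end is C6, which bears one hydrogen, and its inner carbon is C4, which bears the group that changes from case to case. What sits on C4? In the ethyl member you find a two-carbon chain, `[CH:6]#[C:4]CC`. The methylthio member has a sulfur atom there, with a methyl group on that sulfur, `[CH:6]#[C:4]SC`. The cyclopropyl member puts a ring of three carbons on C4, `C#CC1CC1`. And the methoxymethyl member has a methylene carbon that carries a methoxy oxygen, `C#CCOC`.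

Now the reaction itself, drawn for the ethyl member: `C=C/[CH:3]=[N+:7](\C)[CH2-:9].CC[C:4]#[CH:6]>>C=C[C@H:3]1[N:7](C)[CH2:9][C:4](CC)=[CH:6]1`. Which bonds must form? Two of them, C3-C6 and C9-C4. What happens to the old bonds? C3-N7 drops to a single bond, and the triple bond C6-C4 drops to a double bond. In all four members the reacting atoms form a ring of five at the transition state: C3, N7, C9, C4 and C6. The product, `C=C[C@@H:3]1[CH:6]=[C:4](CC)[CH2:9][N:7]1C`, keeps the vinyl group on C3 and the varied group on C4. You can see, then, that the varied group sits right on a reacting atom, at one end of the forming C9-C4 bond.

How can you sort the four? Sort them by the atom bound to C4. In three members that atom is carbon, and in the methylthio member it is sulfur. The oxygen of the methoxymethyl member stands two bonds from C4. The ethyl and cyclopropyl groups hold carbon and hydrogen alone.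

What order of barriers would you guess from these drawings alone? The forecaster reasoned that an azomethine ylide would be an electron-rich partner, and that the barrier should fall as the alkyne became a better acceptor. The forecaster expected that the methylthio member would have the lowest barrier, because sulfur on C4 should lower the empty orbital of the alkyne and should stabilise a negative charge building on C4, though it mistakenly tied that charge to the approach of C9, whose attack on C4 would push charge onto C6. The forecaster argued that the oxygen of the methoxymethyl group would pull electron density from the alkyne by induction, and it expected that this member would come next. The cyclopropyl group should delocalise developing charge as a weak donor, and the forecaster judged that this member would come third. The ethyl group would offer only inductive donation, and the forecaster expected that the ethyl member would have the highest barrier of the four.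

Now for the calculation. Unless something else is named, an energy here is an electronic energy at ωB97M-V/def2-TZVP on geometries from B3LYP-D3(BJ)/def2-SVP in the gas phase, and a barrier is counted from the separated molecules.

On to the barriers themselves. The blind forecast that the barriers would rise in the order the methylthio member, the methoxymethyl member, the cyclopropyl member and the ethyl member holds as far as the calculation tells them apart: in rising order of the barrier in electronic energy above the separated molecules at ωB97M-V/def2-TZVP//B3LYP-D3(BJ)/def2-SVP in the gas phase: the methylthio member, -3.6 kcal/mol; the methoxymethyl member, -1.5 kcal/mol; the cyclopropyl member, 1.4 kcal/mol, and the ethyl member, 1.4 kcal/mol, about the same. Across the four, the calculation gives a range of 5.0 kcal/mol between the lowest and the highest value of the barrier in electronic energy above the separated molecules at ωB97M-V/def2-TZVP//B3LYP-D3(BJ)/def2-SVP in the gas phase in the series.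

What else changes from member to member along with that barrier? Take one quantity at a time, and start with the energy of the whole reaction. In rising order of the reaction energy in electronic energy between the separate, relaxed molecules of the two sides at ωB97M-V/def2-TZVP//B3LYP-D3(BJ)/def2-SVP in the gas phase: the methylthio member, -85.9 kcal/mol; the methoxymethyl member, -84.4 kcal/mol; the cyclopropyl member, -82.8 kcal/mol, and the ethyl member, -82.8 kcal/mol, about the same.

Does the reaction energy go along with the barrier here?

Among the four members, in every pair that differs in both, the lower barrier in electronic energy above the separated molecules at ωB97M-V/def2-TZVP//B3LYP-D3(BJ)/def2-SVP in the gas phase goes with the lower reaction energy between the separate, relaxed molecules of the two sides.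

Now move to the saddle point itself and look at the distances across the two forming bonds. Start with the ethyl member, the one you saw drawn. C3-C6 at the transition state of the ethyl member, 2.46 Å, is longer than C9-C4, 2.39 Å. Now put sulfur on C4. C9-C4 at the transition state of the methylthio member, 2.49 Å, is longer than C3-C6, 2.43 Å. Swap in the ring of three carbons. C9-C4 at the transition state of the cyclopropyl member, 2.40 Å, is shorter than C3-C6, 2.44 Å. Then place the oxygen two bonds from C4. C3-C6 at the transition state of the methoxymethyl member, 2.45 Å, and C9-C4, 2.43 Å, are about the same.

Does the C9-C4 distance at the transition state go along with the barrier?

Among the four members, in every pair that differs in both, the lower barrier in electronic energy above the separated molecules at ωB97M-V/def2-TZVP//B3LYP-D3(BJ)/def2-SVP in the gas phase goes with the longer C9-C4 distance at the transition state; in one further pair the barrier differs though that distance does not.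

Next come the bond orders. Bond orders are Wiberg bond orders in the IAO basis, at B3LYP-D3(BJ)/def2-SVP. Take the ethyl member again. C3-C6 has covered 20% of the way to its product bond order at the transition state of the ethyl member, and C9-C4 has covered 23% of the way to its product bond order. At the transition state of the ethyl member, C9-C4 and C3-C6 are about equally far along. Now the cyclopropyl member. C3-C6 has covered 20% of the way to its product bond order at the transition state of the cyclopropyl member, and C9-C4 has covered 23% of the way to its product bond order. The methoxymethyl member comes next. C3-C6 has covered 19% of the way to its product bond order at the transition state of the methoxymethyl member, and C9-C4 has covered 20% of the way to its product bond order. Finally, return to sulfur on C4. C3-C6 has covered 18% of the way to its product bond order at the transition state of the methylthio member, and C9-C4 has covered 17% of the way to its product bond order. At the transition state of the methylthio member, C3-C6 and C9-C4 are about equally far along.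

Where on the path does that put the saddle point? The transition state is early in all four members.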